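Read as drawn, the step `CC(C)=[C:4](O)/[C:3](=[CH:6]\N)[NH2:2]>>CC(C)=[C:4](O)[CH:6](N)[C-:3]=[NH2+:2]` has an amino group on C3, another amino group on C6 and a hydroxyl group on C4, and the carbon next to C4 carries two methyl groups. The steps of its class are taken from two public data sets and computed anew: those in which the same pattern of bonds between the same elements forms, breaks and changes in order.

The reactant `CC(C)=[C:4](O)/[C:3]([NH2:2])=[CH:6]\N` is a diene with four carbons in a row: the carbon with the two methyl groups, then C4, C3 and C6. One double bond joins the carbon with the methyl groups to C4, the other joins C3 to C6, and the single bond C4-C3 links the two. The amino nitrogen on C3 is N2, the one nitrogen among the labelled atoms. C6 bears one hydrogen besides its amino group, while C3 and C4 bear none.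

In this step C4 shifts from C3 to the neighbouring C6, taking its hydroxyl group and its double bond with it. The C4-C3 bond breaks. The C4-C6 bond forms. The C3-C6 bond drops to a single bond, and the C3-N2 bond rises to a double bond. No hydrogen changes its place in the drawn structures. At the saddle point C3, C4 and C6 form a three-membered ring, and C3-N2 lies outside that ring.

In the product `CC(C)=[C:4](O)[CH:6](N)[C-:3]=[NH2+:2]` the chain runs from the carbon with the methyl groups through C4 and C6 to C3, which now stands at the end of the chain, bonded to C6 and N2 alone. N2 carries two hydrogens and a formal positive charge, and C3 carries a formal negative charge.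

Geometries from B3LYP-D3(BJ)/def2-SVP; on them electronic energies in the gas phase, barriers from the minimum at the reactant end of the path. This step's barrier is 56.9 kcal/mol at M06-2X/def2-TZVP and 56.6 kcal/mol at ωB97M-V/def2-TZVP: it moves by -0.3 kcal/mol. For that change the class's median is -0.3 kcal/mol over 116 steps computed alike; eight of ten lie between -1.1 kcal/mol and +0.6 kcal/mol; this step lies inside that span. The class's median move, -0.3 kcal/mol, is small: what counts on a next step of this class computed alike is the allowance: the barrier at M06-2X/def2-TZVP with the median added came within 0.9 kcal/mol of the barrier at ωB97M-V/def2-TZVP in eight of ten or more of these steps. For this step the sum is 56.6 kcal/mol and the barrier at ωB97M-V/def2-TZVP 56.6 kcal/mol: 0.0 kcal/mol apart, within the allowance; with nothing added the two barriers lie 0.3 kcal/mol apart; this step is itself among the 116 steps counted.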